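Before any energy, the drawing itself: `c1n[c:6](C2CC2)[n:8][n:2][cH:5]1.Clc1ccc([C:7]#[CH:1])cc1>>Clc1ccc(-[c:7]2[cH:5]cn[c:6](C3CC3)[cH:1]2)cc1.[N:8]#[N:2]`. In the six-membered ring of the left-hand molecule, C6 carries the cyclopropyl group and stands next to N8 and to the third ring nitrogen, while C5 carries only hydrogen and stands next to N2. N2 and N8 are neighbours. In the alkyne, C7 carries the chlorophenyl group and C1 carries hydrogen. Across the arrow, C5-C7 forms and C6-C1 forms, so the chlorophenyl-bearing carbon ends up bonded to C5, and C1 to the cyclopropyl-bearing C6. C5-N2 breaks and N8-C6 breaks, and N2 and N8 leave as dinitrogen.

A sceptic asks what this drawing leaves open. Do the new bonds and the loss of dinitrogen belong to one kinetic step, and is there a stop on the way? The step drawn here, read from left to right, is a Diels-Alder reaction of a triazine or pyridazine with an alkyne in which dinitrogen leaves in the same kinetic step. From the saddle point the path followed at this level leads down to the aromatic ring and dinitrogen and passes the bicyclic adduct's geometry without stopping at a minimum.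

That leaves the height of the saddle point, and how much that height depends on the level chosen. For what comes now, the level is B3LYP-D3(BJ)/def2-SVP in the gas phase and the energies are given in electronic energy, unless something else is named; a barrier is counted from the separated molecules. The saddle point and the minima on both sides were optimised at B3LYP-D3(BJ)/def2-SVP, and every other level here is a single point on those structures.

How high is the saddle point at the level that found it? The calculation puts the step at a barrier of 21.2 kcal/mol at B3LYP-D3(BJ)/def2-SVP in the gas phase, in electronic energy, above the separated molecules. And what separates the two ends? The step carries a -96.9 kcal/mol reaction energy at B3LYP-D3(BJ)/def2-SVP in the gas phase, in electronic energy, between the separate, relaxed molecules of the two sides.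

Is a number like that a property of the step, or of the level? Take the other levels one basis set after another, beginning with M06-2X/6-31G(d). Here the saddle point carries a barrier of 21.9 kcal/mol at M06-2X/6-31G(d)//B3LYP-D3(BJ)/def2-SVP in the gas phase, in electronic energy, above the separated molecules. The two ends are separated by a -99.1 kcal/mol reaction energy at M06-2X/6-31G(d)//B3LYP-D3(BJ)/def2-SVP in the gas phase, in electronic energy, between the separate, relaxed molecules of the two sides. What is the shift? From B3LYP-D3(BJ)/def2-SVP to M06-2X/6-31G(d)//B3LYP-D3(BJ)/def2-SVP the barrier, counted from the separated molecules, moves by 0.7 kcal/mol, which counts as about the same; both barriers are in electronic energy in the gas phase.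

What of M06-2X/6-311+G(d,p)? Here the climb comes out as a barrier of 23.2 kcal/mol at M06-2X/6-311+G(d,p)//B3LYP-D3(BJ)/def2-SVP in the gas phase, in electronic energy, above the separated molecules. The two ends now stand apart by a -98.4 kcal/mol reaction energy at M06-2X/6-311+G(d,p)//B3LYP-D3(BJ)/def2-SVP in the gas phase, in electronic energy, between the separate, relaxed molecules of the two sides. And the shift? From B3LYP-D3(BJ)/def2-SVP to M06-2X/6-311+G(d,p)//B3LYP-D3(BJ)/def2-SVP the barrier, counted from the separated molecules, rises by 2.0 kcal/mol; both barriers are in electronic energy in the gas phase.

One level remains to ask about, M06-2X/def2-TZVP. The saddle point there carries a barrier of 25.3 kcal/mol at M06-2X/def2-TZVP//B3LYP-D3(BJ)/def2-SVP in the gas phase, in electronic energy, above the separated molecules. Between the two ends stands a -98.2 kcal/mol reaction energy at M06-2X/def2-TZVP//B3LYP-D3(BJ)/def2-SVP in the gas phase, in electronic energy, between the separate, relaxed molecules of the two sides. The same question closes the round: how large is the shift? From B3LYP-D3(BJ)/def2-SVP to M06-2X/def2-TZVP//B3LYP-D3(BJ)/def2-SVP the barrier, counted from the separated molecules, rises by 4.1 kcal/mol; both barriers are in electronic energy in the gas phase.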